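In `C[C@:5]1(C2CCC2)[CH2:3][O:2][C:4]1=O>>C[C:5](C1CCC1)=[C:4]=O.[CH2:3]=[O:2]` two bonds have to be broken, and no bond has to be made between atoms that start apart. C5-C3 breaks. O2-C4 breaks. C5-C4 rises to a double bond, and C3-O2 rises to a double bond.

The starting material is a lactone with a four-membered ring, and walking around that ring from the quaternary carbon gives C5, C3, O2, C4 and back to C5. All four ring bonds are therefore on my list: no ring bond stays as drawn. The two bonds that break share no atom, and the two that rise to double bonds share no atom either. On a drawing, that is a ring cut across into two pieces of two ring atoms each.

Now the atoms. C4 is the carbonyl carbon of the lactone. It keeps its outer oxygen and parts from the ring oxygen O2. C5 carries a methyl group and a cyclobutyl group besides its two ring bonds, so it is a quaternary stereocentre. On the product side C5 has three neighbours: the methyl carbon, the cyclobutyl carbon and C4. The stereocentre is gone there, and C5, C4 and the outer oxygen make up the cumulated double bonds of a ketene. C3 is a plain methylene, joined to O2 and C5 in the ring, and with O2 it leaves as formaldehyde. The methyl group and the cyclobutyl ring come through unchanged: every bond that changes lies in the lactone ring.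

The bookkeeping is tidy: the ring has four bond lines as drawn, and the two double bonds on the product side carry four lines as well. One molecule goes in and two come out. How high is the pass for this fragmentation?

Energies are electronic, at B3LYP-D3(BJ)/def2-SVP; the barrier is counted from the minimum at the reactant end of the path; each number in a solvent rests on single points at the gas-phase geometries and is set against the gas phase; 0.5 kcal/mol or less counts as about the same. The calculation gives a barrier of 60.9 kcal/mol in the gas phase for opening the lactone to these two fragments. That saddle point joins the lactone on one side to the ketene and formaldehyde pair on the other. The conductor-like model raises the barrier by 0.9 kcal/mol in acetonitrile and raises it by 0.5 kcal/mol in toluene: the second counts as about the same as in the gas phase. SMD raises the barrier by 1.5 kcal/mol in acetonitrile and raises it by 1.0 kcal/mol in toluene. Between the conductor-like model and SMD the barrier differs most for acetonitrile: by 0.6 kcal/mol, SMD's being the higher. The charges are IAO charges. The labelled atoms are the four ring atoms of the lactone, C5, C3, O2 and C4, where C5-C3 breaks, O2-C4 breaks, C5-C4 rises to a double bond and C3-O2 rises to a double bond. The labelled atoms bear 0.21 e more charge, whatever its sign, at the transition state than at the reactant end of the path. Of every 100 steps computed alike whose labelled atoms bear over 0.10 e more charge, signs aside, at the transition state, acetonitrile in the conductor-like model lowers the barrier in 64, leaves it about the same in 20 and raises it in 16: this step is one of the 16 with the higher barrier; in SMD acetonitrile raises this step's barrier.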